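Study note on one step. The forecaster could see the drawing and which bonds change, plus the level, the medium and the question asked. Every number of the calculation stayed hidden from it. Here is the step: `CSc1ccc([N:2]=[N+:3]=[N-:5])cc1.O=[N+]([O-])[CH:6]=[CH2:7]>>CSc1ccc([N:2]2[N:3]=[N:5][CH2:7][C@H:6]2[N+](=O)[O-])cc1`.

The step drawn here, read from left to right, is a 1,3-dipolar cycloaddition of an azide to an alkene. Partner A is `CSc1ccc([N:2]=[N+:3]=[N-:5])cc1`, which bears N2, N3 and N5, and partner B is `[CH2:7]=[CH:6][N+](=O)[O-]`, which bears C6 and C7. On the left, N2 carries the benzene ring, with a methylthio group para to it. C6 bears the nitro group and C7 is the methylene end. Two bonds form, N2-C6 and N5-C7, and N2-N3 and C6-C7 each drop to a single bond. The product carries a five-membered ring.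

The forecaster reasoned that the nitro group would pull electron density out of the alkene and make C7 the electrophilic end. It mistakenly took N5 to carry the largest coefficient of the azide's highest occupied orbital, which in an azide is largest on the substituted nitrogen, here N2, and so reasoned that N5 would attack C7. The forecaster reasoned that the para methylthio aryl group would donate electron density into the azide and raise that orbital. The forecaster expected N5-C7 to be considerably shorter than N2-C6 at the transition state. The forecaster argued that the nitro group would stabilise the negative charge developing at C6, so that N2-C6 could lag. For the barrier, the forecaster reasoned that an aryl azide would be less reactive than the most nucleophilic dipoles but that nitroethylene would react very readily. The forecaster concluded that the transition state would be early, since both forming bonds should still be long and the azide only partly bent.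

On to the saddle point, one bond at a time. The optimised structure has N5-C7 measuring 1.97 Å at the transition state. The forecast of 2.05 Å for N5-C7 is 0.08 Å longer than the calculated value and counts as a hit. The other forming bond stands at N2-C6 measuring 2.20 Å. The forecast of 2.45 Å for N2-C6 is 0.25 Å longer than the calculated value. The product ring shows N2-C6 measuring 1.43 Å at the product end of the path and N5-C7 measuring 1.47 Å.

Now the bonding itself, back at the saddle point. For these numbers, charges are IAO charges and bond orders are Wiberg bond orders in the IAO basis, at B3LYP-D3(BJ)/def2-SVP. The new bonds carry an N5-C7 bond order of 0.46 at the transition state and an N2-C6 bond order of 0.29. Inside the azide and the alkene, the calculation has an N2-N3 bond order of 1.40, an N3-N5 bond order of 2.06 and a C6-C7 bond order of 1.45. Along the path the bonds change in one stage, and along the path N5-C7 changes before N2-C6. N5-C7 has made 46% of its change in bond order at the transition state, and N2-C6 has made 28% of its change in bond order. On average the two forming bonds stand at 37% of their change in bond order. The blind forecast that the transition state would be early holds: the saddle point is early.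

Last come the energies. Barriers are counted from the separated molecules; unless something else is named they are given in electronic energy, in the gas phase, at ωB97M-V/def2-TZVP//B3LYP-D3(BJ)/def2-SVP. Getting the azide into that geometry has a price, 22.7 kcal/mol of electronic energy to distort partner A into its transition-state shape at B3LYP-D3(BJ)/def2-SVP in the gas phase. The alkene side asks for 8.2 kcal/mol of electronic energy to distort partner B into its transition-state shape at B3LYP-D3(BJ)/def2-SVP in the gas phase. Against those stands an electronic interaction energy of -22.0 kcal/mol between the two distorted partners at the transition state at B3LYP-D3(BJ)/def2-SVP in the gas phase. Over the whole step the calculation has a reaction energy of -32.0 kcal/mol in electronic energy between the separate, relaxed molecules of the two sides at ωB97M-V/def2-TZVP//B3LYP-D3(BJ)/def2-SVP in the gas phase. For the barrier itself, the barrier in electronic energy above the separated molecules in the gas phase, always with the saddle point and the minima on both sides as optimised at B3LYP-D3(BJ)/def2-SVP, comes to 9.0 kcal/mol at B3LYP-D3(BJ)/def2-SVP, 17.7 kcal/mol at M06-2X/def2-TZVP, 14.0 kcal/mol at ωB97X-D/def2-SVP, 18.3 kcal/mol at ωB97X-D/def2-TZVP and 15.8 kcal/mol at ωB97M-V/def2-TZVP. The blind forecast of 14.0 kcal/mol for the barrier in electronic energy above the separated molecules at ωB97M-V/def2-TZVP//B3LYP-D3(BJ)/def2-SVP in the gas phase lies 1.8 kcal/mol under the calculated value and counts as a hit.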